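The forecaster saw the drawn structures, the two bonds that change and what was asked of it. It saw no number of the calculation, neither an energy nor a length. The reaction as drawn is `Fc1cc(cc(c1Nc1nc(ncc1)Nc1ccc(cc1)C#N)F)-c1ccn[c:5](c1Cl)[Cl:6].C[S-:8]>>c1cn[c:5](c(c1-c1cc(F)c(c(c1)F)Nc1ccnc(Nc2ccc(C#N)cc2)n1)Cl)[S:8]C.[Cl-:6]`. The step is an attack of an anionic nucleophile at an aromatic carbon that carries a halogen. In the substrate C5 is a carbon of the pyridine ring. It bears Cl6 and stands between the ring nitrogen and a ring carbon that bears a second chlorine. The sulfur S8 carries the negative charge of the methanethiolate. C5-S8 forms, C5-Cl6 breaks, and Cl6 leaves as chloride.

What should the barrier be? The forecaster reasoned that the ring nitrogen beside C5 could take up the negative charge that the incoming sulfur brings. It thought the thiolate would sit strongly bound against the acidic amine hydrogens or the ring hydrogens. It argued that moving the anion to C5 would give up this binding and would disturb the aromatic ring. It concluded that this loss would set the height of the barrier.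

What should the two bonds look like at the saddle point? The forecaster pictured a nearly tetrahedral C5 with both partners partly bonded. It expected the sulfur to be strongly engaged, and it expected C5-S8 to measure longer than in the product. The forecaster expected C5-Cl6 to stretch beyond a normal aromatic carbon-chlorine bond, since it judged the ring activated.

How high is the barrier in the calculation? The zero is the two partners' complex, in gas-phase electronic energy. Energies and coordinates were produced by the neural network potential OrbMol v2. In the calculation, this step has a 13.1 kcal/mol barrier. The blind guess of 15.0 kcal/mol for the barrier lay 1.9 kcal/mol too high. A single conformer and arrangement of the partners was followed, and a lower one may exist.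

What is the energy balance of the step? The computation gives a reaction energy of -38.1 kcal/mol between the minima at either end, the products lying together as one complex.

What do the changing bonds look like in the computed structures? GFN2-xTB yielded both the charges and the Wiberg bond orders. Take the bond to sulfur. In the product the calculation finds C5-S8 of length 1.77 Å in the path's last minimum. The saddle point carries a C5-S8 bond order of 0.35 in the transition state, with C5-S8 measuring 2.42 Å at the saddle. The guess of 2.16 Å for C5-S8 ended up 0.26 Å too short.

Now the bond to chlorine. The reactant side has C5-Cl6 at 1.74 Å at the reactant end of the path. The saddle point shows a C5-Cl6 bond order of 0.93 at the transition state, with C5-Cl6 measuring 1.78 Å in the transition state. The guess of 2.02 Å for C5-Cl6 turned out 0.24 Å too long. The potential stands in for ωB97M-V with def2-TZVPD. The energy of the saddle point was lowered by three tenths of a kcal/mol, a correction fitted to DFT on steps of this kind.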